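Let us put on the board what the forecaster could see and what it could not. It had the two drawn structures, `C/[CH:1]=[CH:5]\[C:2](=O)[OH:4]` on the left and `C[CH:1]([OH:4])[CH:5]=[C:2]=O` on the right, the list of bonds that change, and the method. It had no energy, no length and no bond order from the calculation.

We read the drawings ourselves. O4 is the oxygen of the hydroxyl group and sits on C2, the carboxyl carbon. C2 is joined to C5, and C5 is joined to C1, the alkene carbon that carries the methyl group. In the product O4 stands on C1. So C1-O4 forms and C2-O4 breaks. C5-C1 drops to a single bond, and C2-C5 rises to a double bond, which leaves a ketene unit at C2. The reacting atoms C1, C5, C2 and O4 close a ring of four atoms at the transition state.

Now the forecast. The forecaster pictured a shift of the hydroxyl group across the three-carbon frame, with the oxygen expected to be partly bonded to both ends. It reasoned that a four-centre shift of this kind should be geometrically and electronically costly, so the barrier should be very high. The forecaster thought that the methyl group on C1 would give only weak help to any positive character there. It reasoned also that the remaining carbonyl oxygen could conjugate only poorly along the way. The forecaster judged the product to be considerably less stable than the acid, so the transition state should be late. From that it expected the new bond to the oxygen to be fairly advanced and the old one substantially stretched. The forecaster assumed a customary range of distances for a bridging oxygen, and it expected the forming bond to be slightly shorter than the breaking one.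

We turn to the optimised saddle point and begin with its geometry. On the side of the new bond the structure has a C1-O4 distance of 1.87 Å at the transition state. For this distance, the forecast of 1.88 Å for C1-O4 came out 0.01 Å too long, which counts as a hit. The old bond starts from a C2-O4 distance of 1.36 Å at the reactant end of the path, and the saddle point shows a C2-O4 distance of 1.62 Å at the transition state. The forecast of 1.96 Å for C2-O4 came out 0.34 Å too long. Set side by side, C1-O4 at the transition state, 1.87 Å, is longer than C2-O4, 1.62 Å. The forecast that the forming bond would be slightly shorter than the breaking one does not hold.

What moves along the reaction coordinate? The saddle point carries a single imaginary frequency of 704i cm-1, and in that motion C1-O4 makes up 76% of the stretching of the two forming and breaking bonds in the imaginary mode.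

Next we ask how much bonding the ring atoms share, and for that we need a convention: bond orders are Wiberg bond orders in the IAO basis and charges are IAO charges. The two bonds to oxygen come with a bond order of 0.48 for C1-O4 at the transition state and a bond order of 0.64 for C2-O4. In the carbon frame we find a bond order of 1.25 for C5-C1 and a bond order of 1.36 for C2-C5. Counted as progress, C1-O4 has covered 49% of the way to its product bond order, and C2-O4 has covered 40% of the way to its product bond order. We also note that on average the two forming and breaking bonds stand at 44% of their change in bond order, and that along the path the bonds change in one stage. On where the saddle point lies along the path, the blind forecast that the transition state would be late does not hold: the transition state is central.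

The energies come last, and we fix their convention once: the level is B3LYP-D3(BJ)/def2-SVP in the gas phase and the energies are given in electronic energy, unless something else is named; a barrier is counted from the minimum at the reactant end of the path. Between the acid and the ketene the calculation finds a reaction energy of 25.8 kcal/mol in electronic energy between the minima at the two ends of the path at B3LYP-D3(BJ)/def2-SVP in the gas phase. The climb to the four-membered ring is a barrier in electronic energy above the minimum at the reactant end of the path at B3LYP-D3(BJ)/def2-SVP in the gas phase that comes to 67.2 kcal/mol. As to its height, the blind forecast of 62.0 kcal/mol for the barrier in electronic energy above the minimum at the reactant end of the path at B3LYP-D3(BJ)/def2-SVP in the gas phase came out 5.2 kcal/mol too low.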